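`COc1ccc([C:3]#[N+:9][CH2-:1])cc1.C[CH:2]=[CH2:8]`

Can you find the bonds to be made, C3-C2 and C1-C8, and whatever has to break to allow them? Read the step as drawn: `COc1ccc([C:3]#[N+:9][CH2-:1])cc1.C[CH:2]=[CH2:8]>>COc1ccc([C:3]2=[N:9][CH2:1][CH2:8][C@@H:2]2C)cc1`. As drawn, from left to right, this step is a 1,3-dipolar cycloaddition of a nitrile ylide to an alkene.

On the left you have two molecules. One is the nitrile ylide. Its C3 carries a benzene ring with a methoxy group para to it, and C3 is triply bonded to N9, which bears the formal plus charge. N9 is joined to C1, a methylene end with the formal minus charge. The other molecule is propene: C2 carries the methyl group and one hydrogen, and C8 is the terminal methylene, double-bonded to C2.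

What is new on the right? Two bonds form, C3-C2 and C1-C8. And what is gone? No atom leaves; C2-C8 drops to a single bond, and the carbon-nitrogen triple bond of the ylide appears as a double bond. What do you end up with? One uncharged molecule, a five-membered cyclic imine whose ring runs C3, N9, C1, C8, C2. C3 is the imine carbon and bears the aryl ring, C2 is a stereocentre with its methyl group, and C1 and C8 are neighbouring ring methylenes.

The comparison is of electronic energies in the gas phase; both levels are run on one set of geometries, from B3LYP-D3(BJ)/def2-SVP; reaction energies are differences between the separate, relaxed molecules of the two sides. From B3LYP-D3(BJ)/def2-SVP to B3LYP-D3(BJ)/def2-TZVP this step's reaction energy goes from -70.7 kcal/mol to -65.5 kcal/mol: the reaction energy shifts by +5.2 kcal/mol. For this class (262 counted steps), the shift has its median at +4.9 kcal/mol; +4.1 kcal/mol to +5.8 kcal/mol holds eight of ten; this step, one of those counted, lies inside that span. Given a further step of the class, add 4.9 kcal/mol to the value at B3LYP-D3(BJ)/def2-SVP, and the result estimates that step's reaction energy at B3LYP-D3(BJ)/def2-TZVP, usually to within 0.9 kcal/mol (how far that span reaches from its median); it is the shift's spread that the margin measures: how near either level comes to the true value is another matter. Applied to this step, the rule turns -70.7 kcal/mol into -65.8 kcal/mol (plus 4.9 kcal/mol), against -65.5 kcal/mol at B3LYP-D3(BJ)/def2-TZVP; the difference, 0.3 kcal/mol, is inside the margin.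

How often such an estimate holds was counted on some computed cases of the class; for further cases it may hold less often.

On the same geometries the more reliable ωB97M-V/def2-TZVP gives this step a reaction energy of -76.7 kcal/mol.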